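We begin at a single bond between a carbonyl carbon and a nitrogen, and we ask what it takes to swing the carbonyl group around that bond. On the board goes `O(CC)C(c1c(NC(NCC)=O)sc2[CH2:1][N:2]([C:4](C)=[O:3])[CH2:5]Cc12)=O`, compound P, where C4-N2 joins an acetyl group to a nitrogen in a saturated ring fused to a thiophene. Beside it goes `O(C(F)(F)F)c1c[c:7](ccc1)[C:10]([N:9]([C@H:11]1Cn2c(nc(c2)[N+]([O-])=O)OC1)[CH3:6])=[O:8]`, compound Q, where C10-N9 joins an aroyl group to a nitrogen standing outside the ring it is attached to. Each shows a rotation about the bond from carbon to nitrogen of a tertiary amide. The axes are alike in their outline: each carbonyl carbon holds an oxygen and one further carbon, and each nitrogen holds two carbons besides the carbonyl carbon. What differs is the identity of those carbons. In compound P the carbonyl carbon holds a methyl group, and N2 holds C1 and C5, two methylene carbons tied into the same ring. In compound Q the carbonyl carbon holds C7 of a benzene ring bearing a trifluoromethoxy group, while N9 holds C6, a methyl group, and C11, a ring carbon in a ring fused to a nitroimidazole. The structures and energies were obtained with OrbMol v2, a neural network potential. We take the acetyl case first and watch O3 as the group swings. Which ring methylene faces it? The side of O3 of compound P is held by C5 before the turn and by C1 after the turn. Next we read the axis itself at the three points. C4-N2 of compound P is 1.36 Å before the turn, 1.44 Å in the transition structure and 1.36 Å after the turn. Now we put energies on the board. Counting starts at the starting minimum, with gas-phase electronic energy. The swing passes through a saddle point 17.5 kcal/mol above the start for compound P. One starting conformer of each molecule was followed. The end minus the start of compound P comes to 0.2 kcal/mol, and the two count as level. We go on to the aroyl case and watch O8. Which neighbour of N9 faces it? Before the turn C11 of compound Q stands on the side of O8, and after the turn C6 does. C10-C7 of compound Q turns as well on the way. C10-N9 of compound Q reads 1.44 Å in the transition structure, against 1.37 Å before the turn and 1.38 Å after the turn. The energy profile here gives a barrier of 12.0 kcal/mol for compound Q. The end minus the start of compound Q is 0.7 kcal/mol, too little to call one the lower. The potential mimics ωB97M-V in def2-TZVPD. We also note what our path covers. Each molecule has one computed transition state here, and others may exist. Now we set the two summits side by side. The barrier of compound P is 5.5 kcal/mol higher than that of compound Q. We look again at the board: one axis carries a methyl group and a pair of ring methylenes, the other an aryl group, a methyl group and a ring carbon. These are different molecules, so a gap in barrier need not come from the axis alone.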